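`[H]/N=[C:6](/N/C(=N/[H])[C:1](O)=[O:3])[O:7]C`

Which bonds have to be made and broken among C1, O3, C6 and O7 can be read from the labelled reaction: `[H]/N=[C:6](/N/C(=N/[H])[C:1](O)=[O:3])[O:7]C>>[H]/N=[C:6]1/N/C(=N/[H])[C:1](O)([O:7]C)[O:3]1`. The bonds that change in this step: two carbon-oxygen bonds form, a carbon-oxygen bond breaks and a carbon-oxygen double bond becomes a single bond; the members of its class, steps that start from one molecule, drawn from two public data sets and recomputed here, share this pattern. Of a structure only the changing bonds, and which of them have an atom in common, decide on membership; 10 non-hydrogen atoms is the largest member's size.

The reactant is an open-chain molecule. C6 carries an imino group, a methoxy group attached through O7, and a nitrogen bearing one hydrogen. That nitrogen links C6 to a second carbon with an imino group of its own, and this second carbon holds C1. C1 is the carbon of a carboxylic acid group, with a hydroxyl group and the doubly bonded oxygen O3. The chain therefore places the nitrogen and the second imino carbon between the two reacting carbons, C6 and C1.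

In this step C6-O7 breaks, and O7 goes over to C1 with its methyl group, where C1-O7 forms. O3, bonded to C1 in the reactant, gains a bond to the other reacting carbon as C6-O3 forms, and C1-O3 drops to a single bond. At the saddle point, the reacting atoms C1, O3, C6 and O7 form a ring of four atoms.

The product holds a new ring of five atoms, made up of C6, the linking nitrogen, the second imino carbon, C1 and O3. C1 now bears the hydroxyl group, the methoxy group and the ring oxygen O3, and C6 bears the imino group, the ring nitrogen and O3.

The geometries come from B3LYP-D3(BJ)/def2-SVP; the barriers, electronic energies in the gas phase, count from the minimum at the reactant end of the path. At B3LYP/def2-SVP this step's barrier is 61.6 kcal/mol, at B3LYP-D3(BJ)/def2-SVP 61.0 kcal/mol: a move by -0.6 kcal/mol. Over 72 steps of the class, computed alike, that change has a median of -0.2 kcal/mol; its middle eight tenths run from -0.8 kcal/mol to +0.4 kcal/mol: this step lies inside that span. The class's median move is small, -0.2 kcal/mol, so it is the allowance that counts; the barrier at B3LYP-D3(BJ)/def2-SVP of a next step computed alike is estimated by its barrier at B3LYP/def2-SVP with the class's median added, give or take 0.6 kcal/mol: the sum lay that near in eight of ten or more of the steps counted. If nothing is added, this step's barrier at B3LYP/def2-SVP is 0.6 kcal/mol off the one at B3LYP-D3(BJ)/def2-SVP; once the median is added the distance is 0.4 kcal/mol (the sum: 61.4 kcal/mol): within the allowance. This step is one of the 72 steps counted.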